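The reactant `O=[C:3]1[CH:5]=[N:6][CH2:4]1` is a ring of four atoms. C3 is a carbonyl carbon that carries the oxygen outside the ring. Its two ring neighbours are the methine carbon C5 and the methylene carbon C4. C5 is joined to N6 by a double bond, and N6 is joined to C4 by a single bond. The product `C=NC=C=O` is an open chain with a ketene group at one end and a methylene imine group at the other. With labels the step reads `O=[C:3]1[CH:5]=[N:6][CH2:4]1>>O=[C:3]=[CH:5][N:6]=[CH2:4]`. Four bonds take part. C4-C3 breaks. C3-C5 rises to a double bond. C5-N6 drops to a single bond. C4-N6 rises to a double bond. The four reacting atoms are the four ring atoms themselves.

From the structures one would expect an electrocyclic opening of the ring. The forecaster reasoned that release of the ring and the pull toward the ketene should make the opening cheaper than that of a plain hydrocarbon ring of this size. It reasoned also that the carbonyl group on C3 should help the electrons to shift at the breaking bond. Against this, the forecaster argued that the breaking bond would be an ordinary carbon-carbon single bond, and that N6 would give no push to it. The forecaster held that stretching, twisting and the shift of the double bonds would happen in a single motion with no intermediate, so the path should run in one stage. The forecaster thought that the release of energy should place the transition state ahead of the midpoint, yet it reasoned that the twisting needed for the new double bonds would hold it back, and it guessed central.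

The path is followed from the reactant end, and two conventions come in here: barriers are counted from the minimum at the reactant end of the path; unless something else is named they are given in electronic energy, in the gas phase, at B3LYP-D3(BJ)/def2-SVP, and bond orders are Wiberg bond orders in the IAO basis. The bond to watch is the ring bond between the carbonyl carbon and the methylene carbon. On the climb, 25% into the stretch of the path in which the bonds change, the electronic energy at B3LYP-D3(BJ)/def2-SVP in the gas phase stands at 14.5 kcal/mol above the minimum at the reactant end of the path; C4-C3 is 1.84 Å long (bond order 0.78). How is the change spread over the path? On this the calculation is plain: the blind forecast that the path would run in one stage holds: along the path the bonds change in one stage.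

The next question is where the top of the path lies. According to the calculation, the transition state lies at 61% of the stretch of the path in which the bonds change. On the position, the blind forecast that the transition state would be central holds: judged by how far the bond changes have come, the transition state is central. The height of that point comes out of the calculation as a barrier of 28.3 kcal/mol in electronic energy above the minimum at the reactant end of the path at B3LYP-D3(BJ)/def2-SVP in the gas phase. On the same geometries, the second method gives a barrier of 32.8 kcal/mol in electronic energy above the minimum at the reactant end of the path at ωB97M-V/def2-TZVP//B3LYP-D3(BJ)/def2-SVP in the gas phase. As to the height, the blind forecast of 31.0 kcal/mol for the barrier in electronic energy above the minimum at the reactant end of the path at B3LYP-D3(BJ)/def2-SVP in the gas phase came out 2.7 kcal/mol too high.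

Beyond the top, the same bond is the one to look at again, now on the way to the open chain. The calculation shows that 74% into the stretch of the path in which the bonds change, the electronic energy at B3LYP-D3(BJ)/def2-SVP in the gas phase stands at 25.1 kcal/mol above the minimum at the reactant end of the path; C4-C3 is 2.22 Å long (bond order 0.28).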